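`N/[N:9]=[NH+:3]/[CH2-:8].C[CH3:7]>>C[CH2:7][CH2:8][NH:3][NH:9]N`

Of the carbon-hydrogen bond of ethane and the new bonds from the three-atom chain to that carbon and that hydrogen, which has come furthest at the transition state?

As drawn, `N/[N:9]=[NH+:3]/[CH2-:8]` is a chain of a methylene carbon with a formal negative charge, a protonated nitrogen with a formal positive charge, and a second nitrogen that bears an amino group. The partner `C[CH3:7]` is ethane, and the product `C[CH2:7][CH2:8][NH:3][NH:9]N` is an open chain. C8-C7 and N9-H7 form; C7-H7 breaks.

For the methylene chain and ethane, at the reactant end of the path the two partners lie side by side in one complex.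

Reactant end of the path, transition state, product end: in that order, the Wiberg orders (IAO basis, at B3LYP-D3(BJ)/def2-SVP) of the bonds that change: C8-C7 0.00, 0.37, 1.00; N9-H7 0.02, 0.57, 0.91; C7-H7 0.94, 0.36, 0.00; C8-N3 1.50, 1.39, 1.01; N9-N3 1.35, 1.08, 1.03.

C7-H7 is a carbon-hydrogen bond of ethane, and C8-C7 joins that ethane carbon to the methylene end: of the bonds that form or break, C7-H7, which breaks, has come furthest at the transition state, 62% of its change in bond order, and C8-C7, which forms, least, 37%.

The synchronicity at the transition state is 0.85: it is counted only over the bonds that form or break (C8-C7, N9-H7 and C7-H7), not over those that only change their order, and 1 would mean that all of them have gone through the same share of their change in bond order.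

In e, and once more in the order reactant end of the path, transition state, product end, the named atoms bear these IAO charges, at B3LYP-D3(BJ)/def2-SVP: C8 -0.31, -0.19, -0.12; C7 -0.38, -0.44, -0.24; H7 0.14, 0.18, 0.20; N9 -0.29, -0.22, -0.22; N3 0.04, -0.11, -0.30.

N3 is the middle atom of the chain, drawn with the formal positive charge, between the methylene carbon and the nitrogen with the amino group: on the way to the transition state N3 has become more negative by 0.15 e: the largest such shift among the named atoms.

C8 is the terminal methylene carbon, drawn with the formal negative charge and bonded to N3: among the named atoms C8 has become more positive by 0.12 e on the way to the transition state, more than any other.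

Added up over the changing bonds that end at one atom, the Wiberg orders at the reactant end of the path, at the transition state and at the product end come to: N3 (C8-N3 and N9-N3): 2.85, 2.47, 2.04, at the transition state neither lowest nor highest by as much as 0.10; C8 (C8-C7 and C8-N3): 1.50, 1.76, 2.01, at the transition state neither lowest nor highest by as much as 0.10.

With the reacting atoms C7, H7, N9, N3 and C8 in a ring of five atoms at the transition state, the calculation finds a 42.6 kcal/mol barrier in electronic energy above the separated molecules at ωB97M-V/def2-TZVP//B3LYP-D3(BJ)/def2-SVP in the gas phase.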